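Which bonds have to be made and broken in `N#CC[C:8]#[CH:9].C[S:7][OH:2]>>C[S@:7](/[CH:9]=[CH:8]/CC#N)=[O:2]`? C8-H2 and C9-S7 form, and O2-H2 breaks. The step drawn here, read from left to right, is a syn addition of a sulfenic acid to an alkyne over five centres, giving the vinyl sulfoxide. What are you looking at? The alkyne has a terminal carbon, C9, with one hydrogen, and an inner carbon, C8, with a methylene group that bears the cyano group. The sulfenic acid has a methyl group on S7, and S7 is joined to O2, the atom holding H2. And the bond between the two alkyne carbons? C8-C9 is a triple bond in the alkyne and a double bond in the vinyl sulfoxide. In that product, C9 has S7 and its hydrogen, C8 has the former H2 and the methylene group, and S7 and the methylene group stand trans across C8-C9. S7 carries the methyl group, C9 and a doubly bonded O2, and it is a stereocentre. The structures are the gas-phase ones throughout, and a solvent model is laid on them in single-point calculations; the level is B3LYP-D3(BJ)/def2-SVP throughout, and the kind of energy is electronic; as its zero a barrier has the separated molecules. This step has a barrier of 7.1 kcal/mol in the gas phase and one of 10.0 kcal/mol in a conductor-like polarizable continuum model of acetonitrile; that makes a shift of +2.9 kcal/mol. Across the 338 steps counted in this class, the median shift of the barrier is +3.0 kcal/mol; eight of ten lie between +2.3 kcal/mol and +3.7 kcal/mol; this step, itself counted, lies within that span. Turning to a further step of this class, add 3.0 kcal/mol to the value in the gas phase, and the result estimates that step's barrier in the conductor-like model of acetonitrile, in most cases within 0.7 kcal/mol, the farthest that the span runs from its median; no error of a continuum model is in that margin, only the spread of the shift. Taking this step as the case, 7.1 kcal/mol plus 3.0 kcal/mol is 10.1 kcal/mol; the calculation in the conductor-like model of acetonitrile gives 10.0 kcal/mol, a distance of 0.1 kcal/mol, inside the margin; the barrier in the gas phase, left as it is, lies 2.9 kcal/mol from the value computed in the conductor-like model of acetonitrile.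

How often such an estimate holds was counted on some computed cases of the class; for further cases it may hold less often.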